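At the reactant end of the path stand two molecules, and the step as drawn reads `CC(=O)[N-:4][N+:3](C)=[CH2:5].CCOC[C:7]#[CH:6]>>CCOC[C:7]1=[CH:6][N:4](C(C)=O)[N:3](C)[CH2:5]1`. The step drawn here, read from left to right, is a 1,3-dipolar cycloaddition of an azomethine imine to an alkyne. One partner, `[CH2:5]=[N+:3](C)[N-:4]C(C)=O`, holds a chain of three atoms, C5, N3 and N4. N3 carries the formal positive charge and a methyl group, and it is doubly bonded to the methylene carbon C5. N4, joined to N3, carries the formal negative charge and an acetyl group. The other partner, `[CH:6]#[C:7]COCC`, holds a triple bond between C6 and C7. C6 bears one hydrogen, and C7 bears the ethoxymethyl group.

Reading the two sides of the arrow against each other gives the bonds that change. C5 has to bond to C7 and N4 to C6, so two bonds form, C5-C7 and N4-C6. C5-N3 drops to a single bond. C7-C6, drawn triple on the left, stands as a double bond on the right. The product, `CCOC[C:7]1=[CH:6][N:4](C(C)=O)[N:3](C)[CH2:5]1`, contains a five-membered ring and no formal charges. Going round that ring from N3 leads through N4, C6, C7 and C5 and back to N3. N3 keeps its methyl group, N4 its acetyl group, and C7 its ethoxymethyl group, whose atoms stand in neither of the new bonds.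

The setting, unless another is named: electronic energy, B3LYP-D3(BJ)/def2-SVP, the gas phase, with a barrier measured from the complex of the two partners. The charges are IAO charges and the bond orders are of Wiberg's kind, in the IAO basis. The two gaps to read along the path are the one between C5 and C7 and the one between N4 and C6. At 1% of the stretch of the path in which the bonds change, the electronic energy at B3LYP-D3(BJ)/def2-SVP in the gas phase is 6.0 kcal/mol above the complex of the two partners, with C5-C7 at 2.77 Å (bond order 0.06), N4-C6 at 2.57 Å (0.08).

Where does the transition state lie? The transition state is reached at 35% of the stretch of the path in which the bonds change. How far have the bond changes come there? Judged by how far the bond changes have come at the transition state, 24% on average (under 40% early, over 60% late), the transition state is early; the per cent of the stretch says where it lies on the way, which is another measure. How high is that transition state? The climb comes out as a barrier of 9.6 kcal/mol above the complex of the two partners, in electronic energy at B3LYP-D3(BJ)/def2-SVP in the gas phase. Beside it stands a barrier of 12.7 kcal/mol above the complex of the two partners, in electronic energy at ωB97M-V/def2-TZVP//B3LYP-D3(BJ)/def2-SVP in the gas phase.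

The same four atoms, C5, C7, N4 and C6, are the ones to read again on the product side of the transition state. At 97% of the stretch of the path in which the bonds change, the electronic energy at B3LYP-D3(BJ)/def2-SVP in the gas phase is 39.7 kcal/mol below the complex of the two partners, with C5-C7 at 1.54 Å (bond order 0.97), N4-C6 at 1.52 Å (1.00). The path goes on beyond the point at 97% of that stretch: the energy there is still 21.0 kcal/mol above the minimum at the product end of the path. The step carries a -60.7 kcal/mol reaction energy between the minima at the two ends of the path, in electronic energy at B3LYP-D3(BJ)/def2-SVP in the gas phase.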